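`COc1ccc(/[N:9]=[CH:4]/[CH:2]=[C:6](C)[CH3:3])cc1>>COc1ccc([NH:9]/[CH:4]=[CH:2]\[C:6](C)=[CH2:3])cc1`

`CC(=O)c1ccc(/[N:9]=[CH:4]/[CH:2]=[C:6](C)[CH3:3])cc1>>CC(=O)c1ccc([NH:9]/[CH:4]=[CH:2]\[C:6](C)=[CH2:3])cc1`

As drawn, from left to right, either reaction is a [1,5] sigmatropic shift of hydrogen from a methyl group, cis to the imine carbon and facing the lone pair of nitrogen, to the nitrogen of a 1-azadiene, giving a dienamine.

The 4-methoxyphenyl member and the 4-acetylphenyl member share one reacting chain of atoms. In each starting imine, N9 is doubly bonded to C4, C4 is singly bonded to C2, and C2 is doubly bonded to C6. C6 carries two methyl groups, and the carbon of one of them, C3, bears the migrating hydrogen H3. In both reactions one bond forms and one breaks: H3-N9 forms and H3-C3 is lost. The drawn bonds of the chain change as well. C3-C6 rises to a double bond, and C2-C4 rises to a double bond. C6-C2 drops to a single bond, and C4-N9 drops to a single bond.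

The one group that is changed is the aryl group on N9, which is 4-methoxyphenyl in one member and 4-acetylphenyl in the other. This group stands directly on N9, an atom that gains a bond to the former H3. Within the ring, the methoxy and acetyl groups occupy the para position relative to the ring carbon attached to N9, further off from the reacting atoms. No bond of either ring changes in the drawing. Each product is a dienamine in which N9 carries the former H3, C4 and the aryl ring, while C6 carries the remaining methyl group and a methylene end at C3.

Electronic energy and the level B3LYP-D3(BJ)/def2-SVP apply to every barrier here; for either member a barrier is the height above the reactant at its lowest located minimum; no lower barrier is named where the two lie within 1.0 kcal/mol; both media use one set of geometries, optimised in the gas phase.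

The barriers in the gas phase are 25.8 kcal/mol for the 4-methoxyphenyl member and 24.7 kcal/mol for the 4-acetylphenyl member: the two lie 1.1 kcal/mol apart, and the 4-acetylphenyl member has the lower barrier.

In a conductor-like polarizable continuum model of toluene one finds a barrier of 26.0 kcal/mol for the 4-methoxyphenyl member and of 24.8 kcal/mol for the 4-acetylphenyl member; the 4-acetylphenyl member's is the lower by 1.2 kcal/mol.

The change from the gas phase to the conductor-like model of toluene moves the 4-methoxyphenyl member's barrier by +0.2 kcal/mol and the 4-acetylphenyl member's by +0.1 kcal/mol; the 4-acetylphenyl member's barrier less the 4-methoxyphenyl member's makes a gap of -1.1 kcal/mol before the change and of -1.2 kcal/mol after, a move of 0.1 kcal/mol.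

Across 163 counted pairs of 135 reactions in this class, a gap moves by 0.2 kcal/mol in the median where a barrier moves by 0.2 kcal/mol (sizes alone), and by 0.6 kcal/mol or less in eight pairs of ten; where the gap is called in the gas phase, in 91 pairs, the order holds in the conductor-like model of toluene in 86, turns in none and is too close to call in 5; this pair is among those counted.

For a further pair of this class, the gap in the conductor-like model of toluene is estimated as the gap in the gas phase, plus or minus 0.6 kcal/mol in eight cases of ten; a barrier's own median move, 0.2 kcal/mol, does not exceed a gap's 0.2 kcal/mol; what is counted is what the change of medium does to a pair's gap, not the error of the continuum model.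

With 0.1 kcal/mol, the move of this pair's gap lies within the allowance of 0.6 kcal/mol; the pair's order holds: the 4-acetylphenyl member has the lower barrier in the gas phase and in the conductor-like model of toluene.

How often such an estimate holds was counted on some computed cases of the class; for further cases it may hold less often.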